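`C/[C:9](=[CH:2]\N)[CH:4](N)[CH:5]=O`

Two bonds carry this step: C5-C2 forms and C4-C5 breaks. Both involve C5, the carbon of the aldehyde group, so that group leaves C4 and arrives at C2. Written with its labels, the change is `C/[C:9](=[CH:2]\N)[CH:4](N)[CH:5]=O>>C/[C:9]([CH:2](N)[CH:5]=O)=[CH:4]/N`.

What lies between the two ends of this migration? C4 and C2 are both joined to C9, the carbon that bears the methyl group. In the reactant `C/[C:9](=[CH:2]\N)[CH:4](N)[CH:5]=O` the double bond is drawn between C9 and C2. In the product `C/[C:9](=[CH:4]/N)[CH:2](N)[CH:5]=O` it is drawn between C9 and C4. C9-C2 drops to a single bond, and C4-C9 rises to a double bond. Each of C2 and C4 holds an amino group throughout, and the two drawn structures differ in the arrangement about the double bond.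

What shape does the saddle point take? The reacting atoms C5, C2, C9 and C4 form a ring of four atoms there, with C5 held between the carbon it leaves and the carbon it reaches.

How are the energies to be read? The saddle point and the minima on both sides were optimised at B3LYP-D3(BJ)/def2-SVP, and all other levels are single points on those structures. For the convention, what follows is electronic energy at B3LYP-D3(BJ)/def2-SVP in the gas phase wherever nothing else is named, with each barrier counted from the minimum at the reactant end of the path.

How high is the barrier at the level of the geometries, and what separates the two minima? The climb comes out as a 57.9 kcal/mol barrier in electronic energy above the minimum at the reactant end of the path at B3LYP-D3(BJ)/def2-SVP in the gas phase. Across the step the calculation finds a reaction energy in electronic energy between the minima at the two ends of the path at B3LYP-D3(BJ)/def2-SVP in the gas phase that comes to -1.0 kcal/mol.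

What remains when the dispersion correction is left out of the name and the basis set is kept? The single points give a 58.6 kcal/mol barrier in electronic energy above the minimum at the reactant end of the path at B3LYP/def2-SVP//B3LYP-D3(BJ)/def2-SVP in the gas phase. Against the starting level, going from B3LYP-D3(BJ)/def2-SVP to B3LYP/def2-SVP//B3LYP-D3(BJ)/def2-SVP, in electronic energy in the gas phase, moves the barrier, counted from the minimum at the reactant end of the path, by 0.7 kcal/mol, which counts as about the same. Between the two ends stands a reaction energy in electronic energy between the minima at the two ends of the path at B3LYP/def2-SVP//B3LYP-D3(BJ)/def2-SVP in the gas phase that comes to -0.4 kcal/mol.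

What does the next level, with another basis set, return? Here the result is a 58.7 kcal/mol barrier in electronic energy above the minimum at the reactant end of the path at M06-2X/def2-TZVP//B3LYP-D3(BJ)/def2-SVP in the gas phase. As for the difference, going from B3LYP-D3(BJ)/def2-SVP to M06-2X/def2-TZVP//B3LYP-D3(BJ)/def2-SVP, in electronic energy in the gas phase, moves the barrier, counted from the minimum at the reactant end of the path, by 0.9 kcal/mol, which counts as about the same. The step itself has a reaction energy in electronic energy between the minima at the two ends of the path at M06-2X/def2-TZVP//B3LYP-D3(BJ)/def2-SVP in the gas phase that comes to -0.1 kcal/mol.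

And the last level, with that same basis set? The two minima are joined by a reaction energy in electronic energy between the minima at the two ends of the path at ωB97M-V/def2-TZVP//B3LYP-D3(BJ)/def2-SVP in the gas phase that comes to 0.1 kcal/mol. For the saddle point one obtains a 60.4 kcal/mol barrier in electronic energy above the minimum at the reactant end of the path at ωB97M-V/def2-TZVP//B3LYP-D3(BJ)/def2-SVP in the gas phase. Set beside the level of the geometries, going from B3LYP-D3(BJ)/def2-SVP to ωB97M-V/def2-TZVP//B3LYP-D3(BJ)/def2-SVP, in electronic energy in the gas phase, raises the barrier, counted from the minimum at the reactant end of the path, by 2.6 kcal/mol.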